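`C[C@H:1]1[CH:2]=[C:9](C(=O)C(F)(F)F)[CH2:3][C:8](=O)[O:7]1`

I start with what is drawn. C1 carries a methyl group and is bonded to the ring oxygen O7. C9 carries the trifluoroacetyl group, and C2 and C9 share the ring double bond. C3 is a methylene group between C9 and the carbonyl carbon C8. The ring has six atoms. The reaction as drawn is `C[C@H:1]1[CH:2]=[C:9](C(=O)C(F)(F)F)[CH2:3][C:8](=O)[O:7]1>>C/[CH:1]=[CH:2]\[C:9](C(=O)C(F)(F)F)=[CH2:3].O=[C:8]=[O:7]`.

As drawn, from left to right, this step is a retro-hetero-Diels-Alder loss of carbon dioxide from a 3,6-dihydro-2-pyranone to a diene.

So C3-C8 and C1-O7 break. O7-C8 rises to a double bond and carbon dioxide leaves. In the remaining chain, C3-C9 rises to a double bond, C1-C2 rises to a double bond, and C9-C2 drops to a single bond.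

What would someone expect from these structures alone? The forecaster expected a concerted path. The forecaster reasoned that two sigma bonds must be stretched considerably. It thought that the stabilisation from linear carbon dioxide would build up only late. The forecaster expected C1-O7 to break ahead of C3-C8. It reasoned that the methyl group on C1 would stabilise positive character there. The trifluoroacetyl group on C9 should stabilise negative character at C3, and that should trim the barrier. For the reaction energy, the forecaster reasoned that conjugation would be gained. It expected the step to be exothermic in electronic energy.

Now I need a number. Barriers are counted from the reactant at its lowest located minimum; unless something else is named they are given in electronic energy, in the gas phase, at ωB97M-V/def2-TZVP//B3LYP-D3(BJ)/def2-SVP. The calculation finds a barrier of 54.9 kcal/mol in electronic energy above the reactant at its lowest located minimum at ωB97M-V/def2-TZVP//B3LYP-D3(BJ)/def2-SVP in the gas phase. The blind forecast of 36.0 kcal/mol for the barrier in electronic energy above the reactant at its lowest located minimum at ωB97M-V/def2-TZVP//B3LYP-D3(BJ)/def2-SVP in the gas phase lies 18.9 kcal/mol under the calculated value.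

I commit to that as my base and go through the kinds of energy. With zero-point energy I reach a barrier of 52.2 kcal/mol in electronic energy with zero-point energy above the reactant at its lowest located minimum at ωB97M-V/def2-TZVP//B3LYP-D3(BJ)/def2-SVP in the gas phase. Enthalpy comes next, with a barrier of 52.4 kcal/mol in enthalpy above the reactant at its lowest located minimum at ωB97M-V/def2-TZVP//B3LYP-D3(BJ)/def2-SVP in the gas phase. For the free energy I take a barrier of 52.7 kcal/mol in free energy (harmonic, 1 atm) above the reactant at its lowest located minimum at ωB97M-V/def2-TZVP//B3LYP-D3(BJ)/def2-SVP in the gas phase. Treating the low modes after Grimme gives a barrier of 52.3 kcal/mol in free energy (low modes after Grimme, 1 atm) above the reactant at its lowest located minimum at ωB97M-V/def2-TZVP//B3LYP-D3(BJ)/def2-SVP in the gas phase.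

Now the standard state. A standard state is the fixed concentration or pressure at which each species is counted in a free energy. With the molar standard state I get a barrier of 52.7 kcal/mol in free energy (harmonic, 1 M) above the reactant at its lowest located minimum at ωB97M-V/def2-TZVP//B3LYP-D3(BJ)/def2-SVP in the gas phase. The Grimme treatment on that standard state stands at a barrier of 52.3 kcal/mol in free energy (low modes after Grimme, 1 M) above the reactant at its lowest located minimum at ωB97M-V/def2-TZVP//B3LYP-D3(BJ)/def2-SVP in the gas phase.

Where does the count start? The minimum at the reactant end of the path is a starting point of its own. From there I read a barrier of 54.9 kcal/mol in electronic energy above the minimum at the reactant end of the path at ωB97M-V/def2-TZVP//B3LYP-D3(BJ)/def2-SVP in the gas phase.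

Where does the step lead? The path ends with a reaction energy of 4.6 kcal/mol in electronic energy between the minima at the two ends of the path at ωB97M-V/def2-TZVP//B3LYP-D3(BJ)/def2-SVP in the gas phase. I note a reaction energy of 3.7 kcal/mol in electronic energy between the minima at the two ends of the path at B3LYP-D3(BJ)/def2-SVP in the gas phase. I also have a reaction energy of 7.5 kcal/mol in electronic energy between the separate, relaxed molecules of the two sides at ωB97M-V/def2-TZVP//B3LYP-D3(BJ)/def2-SVP in the gas phase. The blind forecast of -6.0 kcal/mol for the reaction energy in electronic energy between the separate, relaxed molecules of the two sides at ωB97M-V/def2-TZVP//B3LYP-D3(BJ)/def2-SVP in the gas phase lies 13.5 kcal/mol under the calculated value.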